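On seeing `[H]/[N:5]=[N:8]\[N:7](O)[CH:9](C)[CH2:2]C`, the forecaster thought of a hydrogen handed round a ring while the molecule comes apart. The drawing allows that reading. H2 sits on C2, C2 is joined to C9, C9 to N7, N7 to N8 and N8 to N5, so the terminal nitrogen N5 can reach back to H2 and the reacting atoms close a ring of six. The products are the butene `C/[CH:2]=[CH:9]/C` and the nitrogen chain `[NH2:5]/[N:8]=[N:7]\O`. To get there, N5-H2 forms, C2-H2 breaks and C9-N7 breaks. On paper C2-C9 rises to a double bond, and the double bond in the nitrogen chain moves from one pair of nitrogens to the next.

The forecaster reasoned that the hydroxyl group on N7 would feed lone-pair density into the nitrogen chain. It thought that this would make N5 take up the hydrogen more readily and would steady the double bond developing at N7-N8. The methyl groups on C2 and C9 were expected to help the new alkene along. Against that, the forecaster judged that cutting a carbon-nitrogen single bond and moving a hydrogen from carbon to nitrogen should cost energy. Weighing the two sides, it expected a barrier below that of an all-carbon analogue. For the geometry, the forecaster assumed that the hydrogen would sit close to midway, with the breaking and the forming bond to H2 expected at the same length. The forecaster argued that breaking and making would balance, so the transition state should lie in the middle of the path.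

Now to the saddle point itself, starting with the hydrogen. The optimised structure has C2-H2 at 1.27 Å at the transition state, against C2-H2 at 1.10 Å at the reactant end of the path. The blind forecast of 1.35 Å for C2-H2 at the transition state was 0.08 Å too long, which counts as a hit. On the nitrogen side of the same hydrogen, the geometry shows N5-H2 at 1.48 Å, to be set beside N5-H2 at 1.01 Å at the product end of the path. For this contact, the blind forecast of 1.35 Å for N5-H2 at the transition state was 0.13 Å too short, which counts as a hit. The third bond, the link between the carbon chain and the nitrogen chain, stands with C9-N7 at 2.30 Å, where the starting molecule has C9-N7 at 1.48 Å at the reactant end of the path. The motion across the saddle point belongs to a single imaginary frequency of 817i cm-1; in it, N5-H2 makes up 56% of the stretching of the three forming and breaking bonds in the imaginary mode, and C2-H2 makes up 42% of the stretching of the three forming and breaking bonds in the imaginary mode.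

How far has each bond come? A word on the measure: bond orders are Wiberg bond orders in the IAO basis and charges are IAO charges, at B3LYP-D3(BJ)/def2-SVP. By that measure, C9-N7 has made 69% of its change in bond order at the transition state, while C2-H2 has made 41% of its change in bond order and N5-H2 has made 35% of its change in bond order. Over the set, the three forming and breaking bonds have made 48% of their change in bond order on average. As to where that puts the saddle point along the path, the blind forecast that the transition state would be central holds: the transition state is central.

That leaves the height of the climb, and here a convention is needed: unless something else is named, an energy here is an electronic energy at ωB97M-V/def2-TZVP on geometries from B3LYP-D3(BJ)/def2-SVP in the gas phase, and a barrier is counted from the minimum at the reactant end of the path. The two ends of the path are separated by a reaction energy in electronic energy between the minima at the two ends of the path at ωB97M-V/def2-TZVP//B3LYP-D3(BJ)/def2-SVP in the gas phase that comes to 1.2 kcal/mol. With a second functional the calculation finds a 53.5 kcal/mol barrier in electronic energy above the minimum at the reactant end of the path at M06-2X/def2-TZVP//B3LYP-D3(BJ)/def2-SVP in the gas phase. The reference value is a 53.0 kcal/mol barrier in electronic energy above the minimum at the reactant end of the path at ωB97M-V/def2-TZVP//B3LYP-D3(BJ)/def2-SVP in the gas phase. The blind forecast of 33.0 kcal/mol for the barrier in electronic energy above the minimum at the reactant end of the path at ωB97M-V/def2-TZVP//B3LYP-D3(BJ)/def2-SVP in the gas phase was 20.0 kcal/mol too low.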